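`[H]/N=[CH:3]/[NH:1]N/[CH:9]=[N:6]\N`

Question: which bonds change in this step, and what does its barrier come to? An imino group sits on C3 and an amino group on N6, at the two ends of the open chain drawn as the reactant in `[H]/N=[CH:3]/[NH:1]N/[CH:9]=[N:6]\N>>[H]/N=[CH:3]/[N:6](N)[CH:9]1N[NH:1]1`. In this step, as in every member of its class, two carbon-nitrogen bonds form, a carbon-nitrogen bond breaks and a carbon-nitrogen double bond becomes a single bond; the members are steps that start from one molecule, all from a public data set and recomputed here. Membership goes by the changing bonds and by which of them share an atom, not by what else the molecule bears; the largest member has 10 non-hydrogen atoms. The reactant is one open chain with no ring. C3 bears one hydrogen, a double bond to the imino nitrogen and a single bond to N1. N1 bears one hydrogen and links C3 to an unlabelled nitrogen, which bears one hydrogen of its own and is bonded to C9. C9 bears one hydrogen and a double bond to N6. At the saddle point the reacting atoms N1, C3, N6 and C9 form a ring of four atoms. N1-C3 breaks and C3-N6 forms. C9-N6 drops to a single bond. The new bond N1-C9 closes a ring of three atoms in the product: C9, N1 and the unlabelled nitrogen. N6 now bears three single bonds, to C3, to C9 and to the amino group. C9 now bears N1, N6, the unlabelled nitrogen and one hydrogen. The two barriers told here count from the minimum at the reactant end of the path; in this class one molecule passes through the saddle point; all at B3LYP-D3(BJ)/def2-SVP in the gas phase, the geometries and harmonic frequencies too. The energy that vibrations keep at absolute zero, the zero-point energy, differs between starting point and saddle point: that difference is added to the electronic barrier. In electronic energy the barrier is 83.3 kcal/mol, with zero-point energy 81.5 kcal/mol: this step's correction comes to -1.8 kcal/mol. Counted over 97 of the class's steps, the correction has a median of -1.9 kcal/mol; the middle four fifths reach from -3.4 kcal/mol to -1.0 kcal/mol; the step told here lies inside that range. To estimate a further step of this class, take 1.9 kcal/mol off its electronic barrier and expect to be within 1.5 kcal/mol, as for at least four in five counted steps. On this step the rule predicts 81.4 kcal/mol, the calculation finds 81.5 kcal/mol, 0.1 kcal/mol away, inside the margin.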